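The exam question: for the step `C[C:2](C)=[CH:3]C(F)(F)F.C1CC1[C:9](=[O:1])[O:5][OH:6]>>C[C:2]1(C)[C@@H:3](C(F)(F)F)[O:6]1.C1CC1[C:9]([OH:1])=[O:5]`, how high is the barrier and how large is the reaction energy at each level of theory applied to this saddle point, and how far does each barrier lie from its value at the level of the geometry?

The bonds C2-O6 and C3-O6 have to be made, and so does H6-O1, while O6-H6 and O6-O5 have to be broken. In the drawing, O6 is the end oxygen of the peroxy group of `[O:1]=[C:9]([O:5][OH:6])C1CC1`, bonded to O5 and to H6. It ends up bridging C2 and C3, the two alkene carbons of `C[C:2](C)=[CH:3]C(F)(F)F`. C2 bears two methyl groups and C3 bears the trifluoromethyl group. C2-C3 drops to a single bond, and C2, C3 and O6 make up the three-membered ring of `C[C:2]1(C)[O:6][C@@H:3]1C(F)(F)F`. H6 ends up on O1, the carbonyl oxygen of the peracid. C9-O1 drops to a single bond and O5-C9 rises to a double bond, which gives the carboxylic acid `O=C(O)C1CC1`, its cyclopropane ring intact as drawn.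

As drawn, from left to right, this step is an epoxidation of an alkene by a peracid (the Prilezhaev reaction).

The drawing leaves three things open. How high does the saddle point stand above the starting molecules? How much energy does the whole step release? And how much do these numbers depend on the level?

The saddle point and the minima on both sides were optimised at B3LYP-D3(BJ)/def2-SVP, and every other level here is a single point on those geometries. Barriers are counted from the separated molecules; unless something else is named they are given in electronic energy, in the gas phase, at B3LYP-D3(BJ)/def2-SVP. As the reference for all that comes next, the calculation finds a barrier above the separated molecules, in electronic energy at B3LYP-D3(BJ)/def2-SVP in the gas phase that comes to 13.3 kcal/mol. The whole step comes out with a reaction energy of -48.7 kcal/mol between the separate, relaxed molecules of the two sides, in electronic energy at B3LYP-D3(BJ)/def2-SVP in the gas phase.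

What does B3LYP/6-31G(d) give? On the same geometries it returns a barrier above the separated molecules, in electronic energy at B3LYP/6-31G(d)//B3LYP-D3(BJ)/def2-SVP in the gas phase that comes to 17.1 kcal/mol. For the whole step it has a reaction energy of -46.4 kcal/mol between the separate, relaxed molecules of the two sides, in electronic energy at B3LYP/6-31G(d)//B3LYP-D3(BJ)/def2-SVP in the gas phase. In electronic energy in the gas phase, the change from B3LYP-D3(BJ)/def2-SVP to B3LYP/6-31G(d)//B3LYP-D3(BJ)/def2-SVP raises the barrier, counted from the separated molecules, by 3.8 kcal/mol.

What comes with the same basis set under another functional, M06-2X/6-31G(d)? On those geometries it yields a barrier above the separated molecules, in electronic energy at M06-2X/6-31G(d)//B3LYP-D3(BJ)/def2-SVP in the gas phase that comes to 27.1 kcal/mol. The whole step stands at a reaction energy of -54.2 kcal/mol between the separate, relaxed molecules of the two sides, in electronic energy at M06-2X/6-31G(d)//B3LYP-D3(BJ)/def2-SVP in the gas phase. In electronic energy in the gas phase, the change from B3LYP-D3(BJ)/def2-SVP to M06-2X/6-31G(d)//B3LYP-D3(BJ)/def2-SVP raises the barrier, counted from the separated molecules, by 13.8 kcal/mol.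

Which numbers belong to PBE0-D3(BJ)/def2-SVP, whose basis set is that of the optimisation? Here the calculation has a barrier above the separated molecules, in electronic energy at PBE0-D3(BJ)/def2-SVP//B3LYP-D3(BJ)/def2-SVP in the gas phase that comes to 16.7 kcal/mol. For the whole step there is a reaction energy of -53.9 kcal/mol between the separate, relaxed molecules of the two sides, in electronic energy at PBE0-D3(BJ)/def2-SVP//B3LYP-D3(BJ)/def2-SVP in the gas phase. In electronic energy in the gas phase, the change from B3LYP-D3(BJ)/def2-SVP to PBE0-D3(BJ)/def2-SVP//B3LYP-D3(BJ)/def2-SVP raises the barrier, counted from the separated molecules, by 3.4 kcal/mol.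

And with the other basis set for this same functional, PBE0-D3(BJ)/def2-TZVP? On the same geometries it delivers a barrier above the separated molecules, in electronic energy at PBE0-D3(BJ)/def2-TZVP//B3LYP-D3(BJ)/def2-SVP in the gas phase that comes to 19.3 kcal/mol. The whole step carries a reaction energy of -50.3 kcal/mol between the separate, relaxed molecules of the two sides, in electronic energy at PBE0-D3(BJ)/def2-TZVP//B3LYP-D3(BJ)/def2-SVP in the gas phase. In electronic energy in the gas phase, the change from B3LYP-D3(BJ)/def2-SVP to PBE0-D3(BJ)/def2-TZVP//B3LYP-D3(BJ)/def2-SVP raises the barrier, counted from the separated molecules, by 6.0 kcal/mol.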